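What barrier does the step `COCc1cn[c:4]([O:6]/[CH:9]=[N:3]/C)nc1>>COCc1cn[c:4]([N:3](C)[CH:9]=[O:6])nc1` have, and how far does that value differ between the levels of theory applied to the same optimised structures?

C4-N3 has to form and C4-O6 has to break. O6-C9 rises to a double bond, and C9-N3 drops to a single bond. The six-membered ring carries two nitrogen atoms and a methoxymethyl group. In the reactant, C4 stands between those two ring nitrogen atoms and carries O6, and O6 carries C9, which is doubly bonded to N3. N3 bears a methyl group. In the product, C4 carries N3 directly, and N3 holds both the methyl group and C9, which is now doubly bonded to O6.

The step drawn here, read from left to right, is a Chapman rearrangement.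

The saddle point and the minima on both sides were optimised at B3LYP-D3(BJ)/def2-SVP. Every other level named below is a single-point calculation on those geometries. Three questions are open. How high is the barrier? What is the reaction energy? How far do both values differ from level to level?

For all that comes next, unless something else is named, barriers are counted from the reactant at its lowest located minimum and given in electronic energy, in the gas phase, at B3LYP-D3(BJ)/def2-SVP. At the level of the geometries, the step has a barrier that comes to 34.2 kcal/mol in electronic energy above the reactant at its lowest located minimum at B3LYP-D3(BJ)/def2-SVP in the gas phase. Its two ends are separated by a -28.1 kcal/mol reaction energy in electronic energy between the reactant and the product, each at its lowest located minimum at B3LYP-D3(BJ)/def2-SVP in the gas phase.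

The other levels now come in turn, beginning with B3LYP/def2-SVP. This single point yields a barrier that comes to 34.8 kcal/mol in electronic energy above the reactant at its lowest located minimum at B3LYP/def2-SVP//B3LYP-D3(BJ)/def2-SVP in the gas phase. For the whole step, the calculation gives a -26.7 kcal/mol reaction energy in electronic energy between the reactant and the product, each at its lowest located minimum at B3LYP/def2-SVP//B3LYP-D3(BJ)/def2-SVP in the gas phase. From B3LYP-D3(BJ)/def2-SVP to B3LYP/def2-SVP//B3LYP-D3(BJ)/def2-SVP the barrier, counted from the reactant at its lowest located minimum, moves by 0.6 kcal/mol: the two values count as about the same; both barriers are in electronic energy in the gas phase.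

What happens on moving to B3LYP-D3(BJ)/def2-TZVP? The step now has a barrier that comes to 34.7 kcal/mol in electronic energy above the reactant at its lowest located minimum at B3LYP-D3(BJ)/def2-TZVP//B3LYP-D3(BJ)/def2-SVP in the gas phase. Its two ends are separated by a -25.2 kcal/mol reaction energy in electronic energy between the reactant and the product, each at its lowest located minimum at B3LYP-D3(BJ)/def2-TZVP//B3LYP-D3(BJ)/def2-SVP in the gas phase. From B3LYP-D3(BJ)/def2-SVP to B3LYP-D3(BJ)/def2-TZVP//B3LYP-D3(BJ)/def2-SVP the barrier, counted from the reactant at its lowest located minimum, moves by 0.5 kcal/mol: the two values count as about the same; both barriers are in electronic energy in the gas phase.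

What do the remaining levels give, starting with ωB97X-D/def2-SVP? Here the step has a barrier that comes to 34.6 kcal/mol in electronic energy above the reactant at its lowest located minimum at ωB97X-D/def2-SVP//B3LYP-D3(BJ)/def2-SVP in the gas phase. The same structures yield a -28.7 kcal/mol reaction energy in electronic energy between the reactant and the product, each at its lowest located minimum at ωB97X-D/def2-SVP//B3LYP-D3(BJ)/def2-SVP in the gas phase. From B3LYP-D3(BJ)/def2-SVP to ωB97X-D/def2-SVP//B3LYP-D3(BJ)/def2-SVP the barrier, counted from the reactant at its lowest located minimum, moves by 0.4 kcal/mol: the two values count as about the same; both barriers are in electronic energy in the gas phase.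

With ωB97X-D/def2-TZVP as the next single point, the computed step has a barrier that comes to 35.3 kcal/mol in electronic energy above the reactant at its lowest located minimum at ωB97X-D/def2-TZVP//B3LYP-D3(BJ)/def2-SVP in the gas phase. Between its two ends lies a -25.4 kcal/mol reaction energy in electronic energy between the reactant and the product, each at its lowest located minimum at ωB97X-D/def2-TZVP//B3LYP-D3(BJ)/def2-SVP in the gas phase.

The remaining single point yields a barrier that comes to 34.8 kcal/mol in electronic energy above the reactant at its lowest located minimum at ωB97X-D/6-311+G(d,p)//B3LYP-D3(BJ)/def2-SVP in the gas phase. For the whole step, the calculation arrives at a -26.7 kcal/mol reaction energy in electronic energy between the reactant and the product, each at its lowest located minimum at ωB97X-D/6-311+G(d,p)//B3LYP-D3(BJ)/def2-SVP in the gas phase. From B3LYP-D3(BJ)/def2-SVP to ωB97X-D/6-311+G(d,p)//B3LYP-D3(BJ)/def2-SVP the barrier, counted from the reactant at its lowest located minimum, moves by 0.6 kcal/mol: the two values count as about the same; both barriers are in electronic energy in the gas phase.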